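What do I have in front of me? `C=[CH:9][N:3](C)O.N[CH:14]=[CH2:1]>>C=[CH:9][C@@H:14](N)[CH2:1][N:3](C)O` is the first reaction. `O[CH:2]=[CH2:8].N#C[C:4]1([CH3:12])O[CH2:5]1>>N#C[C:4](O[CH2:5][CH:2](O)[CH3:8])=[CH2:12]` is the second reaction. I read each drawing atom by atom and commit to what changes.

I take the first reaction now. Going in is `C=[CH:9][N:3](C)O`. Its nitrogen, N3, carries a methyl group, a hydroxy group and a vinyl group. The vinyl group is attached through C9, and its far carbon is a methylene end. Beside it stands `N[CH:14]=[CH2:1]`. That is an alkene too: C14 bears an amino group and C1 is the methylene end. Now I look at the product, `C=[CH:9][C@@H:14](N)[CH2:1][N:3](C)O`. C9 is joined to C14 there, and C1 is joined to N3. I write the changes down. C9-C14 forms. N3-C1 forms. N3-C9 breaks. C14-C1 drops to a single bond.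

At the transition state the reacting atoms form a ring of four atoms. I walk round it: C9 to N3, N3 to C1, C1 to C14, C14 to C9. Each side of that ring is one of the bonds I have just named. What is new in the product? The vinyl group has gone from nitrogen to carbon and stands on C14, next to the amino group. C14 is a stereocentre as drawn. N3, with its methyl and hydroxy groups, now hangs on C1. The vinyl group keeps its own double bond. Bonds to hydrogen sit on the vinyl carbons, the methyl group, the hydroxy oxygen, the amino nitrogen, C14 and C1, and every hydrogen stays on the atom that holds it.

The level is ωB97M-V/def2-TZVP on geometries from B3LYP-D3(BJ)/def2-SVP in the gas phase throughout; each barrier is counted from the separated molecules. Temperature 298.15 K; zero-point and thermal terms from a frequency calculation at B3LYP-D3(BJ)/def2-SVP. The first reaction's barrier in kcal/mol: electronic energy 64.0; with zero-point energy 64.5; enthalpy 63.6; free energy (harmonic, 1 atm) 77.2; free energy (low modes after Grimme, 1 M) 75.5.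

Now the second reaction. Going in is `O[CH:2]=[CH2:8]`: an alkene with a hydroxy group on C2 and a methylene end at C8. Beside it stands `N#C[C:4]1([CH3:12])O[CH2:5]1`: a three-membered ring of C4, C5 and an oxygen. C5 is the ring methylene. C4 bears a cyano group and a methyl group. The methyl carbon is C12, and H12 is one of its hydrogens. The product is `N#C[C:4](O[CH2:5][CH:2](O)[CH3:8])=[CH2:12]`, an open chain. I write the changes down here too. C8-H12 forms. C2-C5 forms. C12-H12 breaks. C5-C4 breaks. C4-C12 rises to a double bond. C2-C8 drops to a single bond.

At the transition state the reacting atoms form a ring of six atoms. I walk round this one as well: H12 to C12, C12 to C4, C4 to C5, C5 to C2, C2 to C8, C8 to H12. Again each side is a bond from my list. What is new in the product? The oxygen of the three-membered ring stays on C4 and on C5, and it now links them in a chain. C4 keeps the cyano group and holds C12 as a methylene end. C2 keeps its hydroxy group and has gained C5. C8 has become a methyl group, and H12 sits on it.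

The barrier of the second reaction, kind by kind, in kcal/mol: 66.6 (electronic energy), 64.9 (with zero-point energy), 64.2 (enthalpy), 77.2 (free energy, harmonic, 1 atm), 75.6 (free energy, low modes after Grimme, 1 M).

At 298.15 K a move of the standard state from 1 atm to 1 M takes 1.9 kcal/mol (RT ln 24.46) off both free-energy barriers: two molecules become one saddle point in each reaction. The low modes' treatment after Grimme moves the first reaction's barrier by about +0.1 and the second's by about +0.3 kcal/mol in the last step, apart from the standard state.

I look at the drawings again. A cyano group stands in the second reaction alone. A ring is opened in the second reaction, and the drawing of the first reaction holds none. Much else differs as well. In each reaction an alkene carbon that bears a hydroxy or amino group takes a new carbon-carbon bond. In each, the double bond of that alkene drops to a single bond. Now I set the two drawings side by side, and in the second reaction a hydrogen is among the atoms whose bonds form or break, in the first reaction none is; both start from two molecules and end as one; the two are paired because their electronic barriers lie within 5.0 kcal/mol, their heavy atoms within three, they share no molecule and are not of one class.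

In electronic energy the second reaction's barrier is the higher by 2.6 kcal/mol; in free energy (low modes after Grimme, 1 M) the two lie within 1.0 kcal/mol of each other: the gap has closed to within that mark. Step by step, the first reaction's barrier less the second's changes by +2.2 with zero-point energy, by -0.2 on the way to enthalpy, by +0.6 on the way to free energy and by -0.1 kcal/mol in the last step: together +2.5 kcal/mol, from -2.6 kcal/mol in electronic energy to -0.1 kcal/mol in free energy (low modes after Grimme, 1 M); a plus raises the first reaction's barrier against the second's. The largest of the four parts is that of zero-point energy; among pairs of this kind (a hydrogen at the changing bonds in one reaction alone; both from two molecules to one) chosen as this one is, computed alike, in which one step leads at all, it is that step in 57 of every 100. Adding zero-point energy moves the second reaction's barrier by -1.7 and the first reaction's by +0.5 kcal/mol: the second reaction's step is the lower.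

In the drawing C12-H12 sits in the methyl group on C4, right beside the three-membered ring, and it breaks. Before anything changes the first reaction has twelve bonds to hydrogen as drawn, the second nine. The first reaction has twelve modes above 2,500 cm-1 in the two separate molecules and twelve at the saddle point; the second has nine and eight; in both the first count equals the number of bonds to hydrogen atoms; the second reaction has one such mode fewer at its saddle point and one bond to hydrogen that breaks, C12-H12; the first reaction has none fewer and none that breaks. The first reaction's zero-point step has -0.6 from the modes above 2,500 cm-1 and +1.1 kcal/mol from all other modes together, the second's -4.5 and +2.8 kcal/mol: the part of the modes above 2,500 cm-1 is the lower in the second reaction. In this pair, as in 67 of 100 of its kind, the lower zero-point step is that of the reaction with a hydrogen among the atoms whose bonds form or break; here every pair of the kind is counted, whichever step leads, and only the two zero-point steps are compared. In the second reaction one stretch of a bond to hydrogen, a mode above 2,500 cm-1, is there in the two separate molecules and not at the saddle point: that of the bond that breaks; its zero-point energy comes off the barrier; of the gap of 3.9 kcal/mol that the modes above 2,500 cm-1 put between the two zero-point steps, all other modes together close 1.7 kcal/mol again.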